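Start with what the drawing itself can tell: `C[C:2]#[N+:8][C-:7](c1ccccc1)[CH:1]=[CH2:3]>>C[C:2]1=[N:8][C:7](c2ccccc2)=[CH:1][CH2:3]1`. C2 carries a methyl group and is triply bonded to N8, which bears the formal plus charge. C7 bears the formal minus charge; it carries a phenyl group and is bonded to N8 and to the vinyl carbon C1. C1 has one hydrogen and is doubly bonded to the methylene carbon C3. One new bond forms as drawn: C2-C3 joins the methyl-bearing carbon to the methylene end. The product holds a five-membered ring, and both formal charges are gone. C1-C3 drops to a single bond and C7-C1 rises to a double bond, while C2-N8 is drawn triple on the left and double on the right.

The step drawn here, read from left to right, is a 1,5-electrocyclisation of a C-vinyl nitrile ylide.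

What has to be known before a barrier for this closure means anything? The level, to begin with. The saddle point and the minima on both sides were optimised at B3LYP-D3(BJ)/def2-SVP, and every other level here is a single point on those structures. Two questions stay open: how high is the barrier, and how far does its value differ from level to level? Barriers are counted from the reactant at its lowest located minimum; unless something else is named they are given in electronic energy, in the gas phase, at B3LYP-D3(BJ)/def2-SVP.

Take the shifts before the values. What does the dispersion term do by itself?

At B3LYP-D3(BJ)/def2-SVP, in electronic energy, the D3(BJ) dispersion term moves the barrier, counted from the reactant at its lowest located minimum, by 0.8 kcal/mol, which counts as about the same.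

And if only the basis set is exchanged?

In electronic energy in the gas phase, the change from B3LYP-D3(BJ)/def2-SVP to B3LYP-D3(BJ)/6-31G(d)//B3LYP-D3(BJ)/def2-SVP lowers the barrier, counted from the reactant at its lowest located minimum, by 1.2 kcal/mol.

What about a second functional on the original basis set?

In electronic energy in the gas phase, the change from B3LYP-D3(BJ)/def2-SVP to ωB97X-D/def2-SVP//B3LYP-D3(BJ)/def2-SVP moves the barrier, counted from the reactant at its lowest located minimum, by 0.0 kcal/mol, which counts as about the same.

And that second functional on a further basis set?

In electronic energy in the gas phase, the change from B3LYP-D3(BJ)/def2-SVP to ωB97X-D/6-311+G(d,p)//B3LYP-D3(BJ)/def2-SVP moves the barrier, counted from the reactant at its lowest located minimum, by 1.0 kcal/mol, which counts as about the same.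

How high, then, is the barrier to closing C2-C3 in each case? The reference value is a barrier in electronic energy above the reactant at its lowest located minimum at B3LYP-D3(BJ)/def2-SVP in the gas phase that comes to 11.4 kcal/mol. Next in line stands a barrier in electronic energy above the reactant at its lowest located minimum at B3LYP/def2-SVP//B3LYP-D3(BJ)/def2-SVP in the gas phase that comes to 12.2 kcal/mol. The exchanged basis set brings a barrier in electronic energy above the reactant at its lowest located minimum at B3LYP-D3(BJ)/6-31G(d)//B3LYP-D3(BJ)/def2-SVP in the gas phase that comes to 10.2 kcal/mol. The calculation then has a barrier in electronic energy above the reactant at its lowest located minimum at ωB97X-D/def2-SVP//B3LYP-D3(BJ)/def2-SVP in the gas phase that comes to 11.4 kcal/mol. The last entry is a barrier in electronic energy above the reactant at its lowest located minimum at ωB97X-D/6-311+G(d,p)//B3LYP-D3(BJ)/def2-SVP in the gas phase that comes to 10.4 kcal/mol.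

One question remains: what energy separates the open reactant from the ring? For the closure the calculation has a reaction energy of -43.0 kcal/mol in electronic energy between the separate, relaxed molecules of the two sides at B3LYP-D3(BJ)/def2-SVP in the gas phase. The same pair of structures carries a reaction energy of -42.6 kcal/mol in electronic energy between the separate, relaxed molecules of the two sides at B3LYP/def2-SVP//B3LYP-D3(BJ)/def2-SVP in the gas phase. Next stands a reaction energy of -45.7 kcal/mol in electronic energy between the separate, relaxed molecules of the two sides at B3LYP-D3(BJ)/6-31G(d)//B3LYP-D3(BJ)/def2-SVP in the gas phase. The two remaining values are a reaction energy of -51.0 kcal/mol in electronic energy between the separate, relaxed molecules of the two sides at ωB97X-D/def2-SVP//B3LYP-D3(BJ)/def2-SVP in the gas phase and a reaction energy of -50.7 kcal/mol in electronic energy between the separate, relaxed molecules of the two sides at ωB97X-D/6-311+G(d,p)//B3LYP-D3(BJ)/def2-SVP in the gas phase.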